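I start at the reactant end of the path, where every bond stands as drawn on the left. The step is `C[C:4]([N+](=O)[O-])=[CH2:8].Clc1ccc([C:6](=[O:5])[O:3][OH:1])cc1>>C[C@:4]1([N+](=O)[O-])[CH2:8][O:1]1.Clc1ccc([C:6]([OH:5])=[O:3])cc1`. The step drawn here, read from left to right, is an epoxidation of an alkene by a peracid (the Prilezhaev reaction).

I read the left side atom by atom. C4 carries a methyl group and a nitro group. C4 is double-bonded to C8, a methylene end. In the other partner, H1 sits on O1, O1 on O3, and O3 on C6. C6 also holds O5 as its carbonyl oxygen, and it is joined to a benzene ring with a chlorine on it.

Now the right side. O1 bridges C4 and C8. C8-O1 forms and C4-O1 forms. One product holds a three-membered ring. The former H1 now sits on O5: H1-O5 forms and O1-H1 breaks. O1-O3 breaks as well. That makes three bonds formed and two broken. C8-C4 drops to a single bond. O3-C6 rises to a double bond, and C6-O5 drops to a single bond.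

I fix my terms now. The setting, unless another is named: electronic energy, B3LYP-D3(BJ)/def2-SVP, the gas phase; a barrier is measured from the complex of the two partners. By bond order is meant the Wiberg bond order in the IAO basis, by charge the IAO charge.

The atom to watch is O1, with its contacts to C8 and C4. In the calculation, at 2% of the stretch of the path in which the bonds change the electronic energy at B3LYP-D3(BJ)/def2-SVP in the gas phase is 9.0 kcal/mol above the complex of the two partners, with C8-O1 at 2.35 Å (bond order 0.06), C4-O1 at 2.52 Å (0.04), H1-O5 at 1.67 Å (0.12), O1-H1 at 1.00 Å (0.74), O1-O3 at 1.45 Å (0.94).

Where does the transition state lie? 41% of the stretch of the path in which the bonds change lies before the transition state.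

How high does it stand? The calculation gives a barrier of 22.2 kcal/mol above the complex of the two partners, in electronic energy at B3LYP-D3(BJ)/def2-SVP in the gas phase. Beside it stands a barrier of 31.7 kcal/mol above the complex of the two partners, in electronic energy at ωB97M-V/def2-TZVP//B3LYP-D3(BJ)/def2-SVP in the gas phase.

How far have the forming and breaking bonds come there? Early or late is judged here by the bond orders: on average the several forming and breaking bonds have come 30% of their way at the transition state (early under 40%, late over 60%), which makes it early; the place on the way, in per cent of the stretch, is a second measure.

Which has come further at the transition state, O1-O3 or C4-O1? At the transition state, O1-O3 is further along than C4-O1.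

What of O1-H1 beside H1-O5 at that same point? H1-O5 and O1-H1 are about equally far along at the transition state.

Do the bonds change together or one after the other? Along the path O1-O3 changes before H1-O5, and along the path C8-O1 changes before O1-H1.

What of H1, between O1 and O5? Along the path H1-O5 and O1-H1 change together. The path runs in one stage.

Next I look at H1 again, and at O1-O3. On the computed path, at 96% of the stretch of the path in which the bonds change the electronic energy at B3LYP-D3(BJ)/def2-SVP in the gas phase is 25.6 kcal/mol below the complex of the two partners, with C8-O1 at 1.43 Å (bond order 0.94), C4-O1 at 1.65 Å (0.80), H1-O5 at 0.99 Å (0.72), O1-H1 at 1.62 Å (0.14), O1-O3 at 2.30 Å (0.03).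

The point at 96% of that stretch is not the path's end: its energy stands 30.6 kcal/mol above the minimum at the product end of the path. The step has a reaction energy between the minima at the two ends of the path, in electronic energy at B3LYP-D3(BJ)/def2-SVP in the gas phase that comes to -56.2 kcal/mol.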